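Picture what the forecaster had on the desk: the drawn structures, the list of bonds that change, and the question. What was missing? Every number of the calculation. You are in the same position for the next few minutes, so look at the molecules with me.

The two reactants are `[H]/N=[CH:8]/C` and `[H]/N=[C:4](\N)[N:9](C)C`. In the first, C8 is an imine carbon that carries a methyl group and H8. In the second, C4 is an imine carbon that carries an amino group and the dimethylamino nitrogen N9. The products are `[H]/N=[C:8](/C)[N:9](C)C` and `[H]/N=[CH:4]\N`. What has been exchanged? In the products N9 sits on C8 and the former H8 sits on C4. So N9-C8 forms and C4-H8 forms, while C8-H8 breaks and N9-C4 breaks. The reacting atoms C4, H8, C8 and N9 form a ring of four atoms at the transition state.

How did the forecaster get from there to a barrier? The forecaster reasoned that a strong bond between hydrogen and an imine carbon would have to be given up inside a ring of four atoms. It reasoned that hydrogen exchanged between two carbons in such a ring would find poor orbital overlap. The forecaster thought that the conjugation of the three nitrogens around C4 would have to be given up at the transition state, and that this would add to the cost. The forecaster pictured some relief from the lone pair on N9, which could begin to bind C8 while its bond to C4 was only partly lost. On balance a very high barrier was expected.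

And the geometry? The forecaster pictured N9 as a bridge between the two carbons, with both of its bonds expected to be stretched beyond a normal single bond. It reasoned that N9-C4 would begin short because of the conjugation, and that this should limit its length at the transition state. The forecaster expected N9-C8 to be of much the same length, because it thought that attack by nitrogen would run ahead of the difficult hydrogen transfer. The forecaster argued that nearly equal partial bonds and a nearly even energy balance should give a central transition state.

The RGD1 data set reports no path followed from this saddle point at a DFT level; it assigned the saddle point to this reaction with a trained classifier. The saddle point and the energies are the set's: electronic energies at B3LYP-D3/TZVP in the gas phase, each side as the set optimised it, each molecule on its own. Ours, at B3LYP-D3(BJ)/def2-SVP on the set's geometries, are the bond orders (Wiberg, IAO basis) and the IAO charges.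

Begin with the nitrogen bridge. On the new bond, the optimised saddle point has an N9-C8 distance of 1.69 Å at the transition state. For that length, the forecast of 1.58 Å for N9-C8 came out 0.11 Å too short, which counts as a hit. On the other arm of the bridge you find an N9-C4 distance of 1.57 Å. The forecast of 1.60 Å for N9-C4 came out 0.03 Å too long, which counts as a hit.

What about the hydrogen? It sits between the two carbons with a C4-H8 distance of 1.44 Å and a C8-H8 distance of 1.47 Å. The bond orders put the two forming bonds side by side: the bond order of C4-H8 at the transition state, 0.40, is smaller than that of N9-C8, 0.66. For the two breaking bonds, the bond order of N9-C4 at the transition state, 0.79, is larger than that of C8-H8, 0.38.

How far has each bond come? Of the forming pair, C4-H8 stands at 44% of its change in bond order at the transition state, and N9-C8 stands at 57% of its change in bond order. Of the breaking pair, C8-H8 stands at 59% of its change in bond order, and N9-C4 stands at 30% of its change in bond order. C8-H8 is further along than N9-C4 at the transition state. Over the whole ring, on average the four forming and breaking bonds stand at 48% of their change in bond order at the transition state. As to where the saddle point lies between the two sides, the blind forecast that the transition state would be central holds: this is a central transition state.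

Now the energies. The balance between the two sides comes out as a -3.0 kcal/mol reaction energy. For the way back the data set has a reverse barrier above the separate products that comes to 77.6 kcal/mol. And how high is the forward climb? The saddle point stands for a barrier of 74.6 kcal/mol above the separate reactants. Set against that number, the blind forecast of 85.0 kcal/mol for the barrier came out 10.4 kcal/mol too high.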